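`C[N:4]1[C:3](=[O:10])[C:5](=O)[C:2](Cl)=[C:1]1c1c(F)c(F)c(F)c(F)c1F>>C/[N:4]=[C:1](\c1c(F)c(F)c(F)c(F)c1F)[C:2](Cl)=[C:5]=O.[C-:3]#[O+:10]`

`C[Si](C)(C)C[C:1]1=[C:2](Cl)[C:5](=[O:6])[C:3](=[O:10])[N:4]1C>>C[Si](C)(C)C/[C:1](=[N:4]\C)[C:2](Cl)=[C:5]=[O:6].[C-:3]#[O+:10]`

The two reactions drawn here belong to one class: read from left to right, each is a loss of carbon monoxide from a pyrrole-2,3-dione to an imidoylketene.

The single change between the two structures is the group on C1: a pentafluorophenyl ring in the pentafluorophenyl member, a (trimethylsilyl)methyl group in the (trimethylsilyl)methyl member. Everything else in the two reactants is the same. Each reactant is a five-membered ring of one nitrogen and four carbons. Read around the ring, the atoms run N4, C3, C5, C2, C1 and back to N4. N4 carries a methyl group, C3 carries the carbonyl oxygen O10, C5 carries a second carbonyl oxygen, C2 carries chlorine, and C1 is joined to C2 by the ring's double bond.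

In both reactions two ring bonds break, N4-C3 and C3-C5, and no bond forms between atoms that were unbonded. Both broken bonds end at C3, which departs with O10 as carbon monoxide; C3-O10 is a double bond in the reactant and the triple bond of carbon monoxide in the product. The ring is thereby opened. Across the remaining chain, N4-C1 rises to a double bond, C2-C1 drops to a single bond, and C5-C2 rises to a double bond.

The changed group stands on C1. This atom is an end of neither broken bond; it is bonded to N4, which loses its bond to C3. In the open-chain imidoylketene, C1 carries the changed group and is doubly bonded to N4, and C2 carries chlorine and is doubly bonded to C5, whose oxygen completes the ketene. Carbon monoxide is the second product.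

The zero of both barriers is the reactant at its lowest located minimum; the geometries come from B3LYP-D3(BJ)/def2-SVP for both kinds of energy, the harmonic frequencies from the same level; two barriers that lie 1.0 kcal/mol or less apart count as too close to call; the barriers are told at B3LYP-D3(BJ)/def2-SVP, in the gas phase, all of them; the zero-point-corrected energy is the electronic energy plus the zero-point energy of the harmonic vibrations.

In electronic energy one finds a barrier of 48.2 kcal/mol for the pentafluorophenyl member and of 51.7 kcal/mol for the (trimethylsilyl)methyl member: the two lie 3.5 kcal/mol apart, and the pentafluorophenyl member has the lower barrier.

In the zero-point-corrected energy the calculation gives 44.7 kcal/mol for the pentafluorophenyl member and 48.0 kcal/mol for the (trimethylsilyl)methyl member; the pentafluorophenyl member's is the lower by 3.3 kcal/mol.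

With the change of the kind of energy the pentafluorophenyl member's barrier moves by -3.5 kcal/mol and the (trimethylsilyl)methyl member's by -3.7 kcal/mol; the (trimethylsilyl)methyl member's barrier less the pentafluorophenyl member's makes a gap of +3.5 kcal/mol before the change and of +3.3 kcal/mol after, a move of 0.2 kcal/mol.

Across 202 counted pairs of 139 reactions in this class, the median size of a barrier's move is 3.4 kcal/mol, that of a gap's move 0.1 kcal/mol; 0.2 kcal/mol or less holds for eight of ten gaps; among the 139 pairs with a called gap in electronic energy the order is the same in the zero-point-corrected energy for 138, the other way round for none and too close to call for 1; the count holds this pair too.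

For a further pair of this class, take the gap in electronic energy as the estimate of the gap in the zero-point-corrected energy, usually to within 0.2 kcal/mol; the barriers themselves move at least twice as far: 3.4 kcal/mol in the median against 0.1 kcal/mol; what is counted is how the change of the kind of energy carries through a pair, not the error of the harmonic treatment.

This pair's gap moves by 0.2 kcal/mol, within the 0.2 kcal/mol that eight of ten keep; the pair's order holds: the pentafluorophenyl member has the lower barrier in electronic energy and in the zero-point-corrected energy.

How often such an estimate holds was counted on some computed cases of the class; for further cases it may hold less often.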